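`[CH2:7]=[O+:3][O-:5].O=C1CCC[CH:6]=[C:8]1Cl`

Chlorine sits on C8 of the alkene `O=C1CCC[CH:6]=[C:8]1Cl`, and the ring ketone carbon stands right beside it. The other alkene carbon, C6, carries one hydrogen and a ring methylene. In the partner `[CH2:7]=[O+:3][O-:5]`, the methylene end C7 is double-bonded to the positively charged O3, and O3 carries O5, which bears the negative charge. The reaction as drawn, with its atoms labelled, is `[CH2:7]=[O+:3][O-:5].O=C1CCC[CH:6]=[C:8]1Cl>>O=C1CCC[C@@H:6]2[O:5][O:3][CH2:7][C@:8]12Cl`. The step drawn here, read from left to right, is a 1,3-dipolar cycloaddition of a carbonyl oxide to an alkene.

The product is `O=C1CCC[C@@H:6]2[O:5][O:3][CH2:7][C@:8]12Cl`, which has two rings sharing one bond: the six-membered ketone ring and a new five-membered ring with two neighbouring oxygens. Two bonds form, C7-C8 and O5-C6. The methylene end of the partner attaches to the chlorine-bearing carbon, and the negatively charged oxygen attaches to the carbon bearing hydrogen. C7-O3 drops to a single bond, and C8-C6 drops to a single bond, which becomes the bond shared by the two rings. No pair of atoms bonded on the left is drawn apart on the right. The new ring runs from C6 through O5, O3, C7 and C8 back to C6. The product shows no formal charge on O3 or O5. C6 and C8 are both drawn as stereocentres, with C6 holding its hydrogen and C8 its chlorine, and the drawing gives one configuration at each.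

Energies, geometries and harmonic frequencies alike come from B3LYP-D3(BJ)/def2-SVP, gas phase; for both reaction energies the reactant side's energy is taken off the product side's: a difference between the separate, relaxed molecules of the two sides; in this class two molecules become one. The correction of this step is +4.9 kcal/mol: its reaction energy is -64.7 kcal/mol in electronic energy and -59.8 kcal/mol with zero-point energy. Every vibration keeps some energy even at absolute zero, its zero-point energy; one molecule made from two has more vibrations than the two had together. Leaving the class aside and counting all 22,029 computed steps in which two molecules become one, none larger than 28 non-hydrogen atoms, around a median of +4.5 kcal/mol, four in five of the corrections lie from +3.4 kcal/mol to +5.6 kcal/mol; for a similar step of a class not counted here: add 4.5 kcal/mol to its electronic reaction energy; margin 1.1 kcal/mol. That count is mostly of cycloadditions, though, and a whole class of any kind can lie outside its margin. For the 241 steps counted in this class alone the correction has a median of +5.1 kcal/mol and spans +4.5 kcal/mol to +5.5 kcal/mol in four cases of five; the step told here stands inside that range. The finer rule puts the reaction energy with zero-point energy of a further step of the class at its electronic reaction energy plus 5.1 kcal/mol, margin 0.6 kcal/mol, as far as that range reaches from the median; it is the correction's spread that the margin measures: how accurate the reaction energy is at this level is another matter. Here the rule by the count of molecules yields -60.2 kcal/mol and the calculation -59.8 kcal/mol: a gap of 0.4 kcal/mol, inside that rule's margin of 1.1 kcal/mol. The class's rule on this step: -64.7 kcal/mol plus 5.1 kcal/mol gives -59.6 kcal/mol, 0.2 kcal/mol from the computed -59.8 kcal/mol, inside the class's margin of 0.6 kcal/mol; of the two the class's rule lands nearer.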